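`C=C[N:3]=[N+:4]=[N-:7].C[C:6](C)=[CH:5]C1CC1`

Two bonds have to be made, N3-C5 and N7-C6, and we write them into the step on the board: `C=C[N:3]=[N+:4]=[N-:7].C[C:6](C)=[CH:5]C1CC1>>C=C[N:3]1[N:4]=[N:7][C:6](C)(C)[C@H:5]1C1CC1`. The step drawn here, read from left to right, is a 1,3-dipolar cycloaddition of an azide to an alkene.

Let us stay with the left side for a moment. N3 carries the vinyl group and stands at one end of a chain of three nitrogens. N4, in the middle of that chain, has the formal plus charge, and N7, at the other end, has the formal minus charge. In `C[C:6](C)=[CH:5]C1CC1`, C5 carries a hydrogen and the three-membered carbon ring, while C6 carries two methyl groups. Now we draw the connections: N3 goes to C5, and N7 goes to C6. On the right side, N3-N4 drops to a single bond, and C5-C6 drops to a single bond. The vinyl group and the three-membered ring are drawn unchanged on both sides.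

The calculation locates a saddle point at which the reacting atoms form a ring of five atoms. That saddle point and the minima on both sides are optimised at B3LYP-D3(BJ)/def2-SVP. This is the geometry's own level, and every other level on our board is a single point on those geometries.

Two questions are open. How high is the barrier at the geometry's own level, and what is the reaction energy? And how far does each number differ at the other levels?

Unless the sentence names something else, read every energy as electronic energy at B3LYP-D3(BJ)/def2-SVP in the gas phase and every barrier as measured from the separated molecules. We take the geometry's own level to begin with. The climb to the saddle point comes out as a barrier of 14.1 kcal/mol above the separated molecules, in electronic energy at B3LYP-D3(BJ)/def2-SVP in the gas phase. For the step as a whole, the calculation gives a reaction energy of -28.6 kcal/mol between the separate, relaxed molecules of the two sides, in electronic energy at B3LYP-D3(BJ)/def2-SVP in the gas phase.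

Now the other names on the board, one after another, and for each we write three lines. We start with B3LYP/6-31G(d). The saddle point lies at a barrier of 21.5 kcal/mol above the separated molecules, in electronic energy at B3LYP/6-31G(d)//B3LYP-D3(BJ)/def2-SVP in the gas phase. Across the step we write down a reaction energy of -20.9 kcal/mol between the separate, relaxed molecules of the two sides, in electronic energy at B3LYP/6-31G(d)//B3LYP-D3(BJ)/def2-SVP in the gas phase. With B3LYP-D3(BJ)/def2-SVP as the reference, B3LYP/6-31G(d)//B3LYP-D3(BJ)/def2-SVP gives a barrier, counted from the separated molecules, that is 7.4 kcal/mol higher, in electronic energy in the gas phase.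

Next on the board stands M06-2X/def2-TZVP. Its first line holds a barrier of 23.8 kcal/mol above the separated molecules, in electronic energy at M06-2X/def2-TZVP//B3LYP-D3(BJ)/def2-SVP in the gas phase. Its second line holds a reaction energy of -28.9 kcal/mol between the separate, relaxed molecules of the two sides, in electronic energy at M06-2X/def2-TZVP//B3LYP-D3(BJ)/def2-SVP in the gas phase. With B3LYP-D3(BJ)/def2-SVP as the reference, M06-2X/def2-TZVP//B3LYP-D3(BJ)/def2-SVP gives a barrier, counted from the separated molecules, that is 9.7 kcal/mol higher, in electronic energy in the gas phase.

That leaves ωB97X-D/def2-SVP. For the saddle point we now write a barrier of 18.6 kcal/mol above the separated molecules, in electronic energy at ωB97X-D/def2-SVP//B3LYP-D3(BJ)/def2-SVP in the gas phase. For the step as a whole we write a reaction energy of -36.2 kcal/mol between the separate, relaxed molecules of the two sides, in electronic energy at ωB97X-D/def2-SVP//B3LYP-D3(BJ)/def2-SVP in the gas phase. With B3LYP-D3(BJ)/def2-SVP as the reference, ωB97X-D/def2-SVP//B3LYP-D3(BJ)/def2-SVP gives a barrier, counted from the separated molecules, that is 4.5 kcal/mol higher, in electronic energy in the gas phase.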